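The bond to be made in `COc1ccc([C:1]#[N+:4][CH-:7][C:2](C(F)(F)F)=[CH2:8])cc1>>COc1ccc([C:1]2=[N:4][CH:7]=[C:2](C(F)(F)F)[CH2:8]2)cc1` is C1-C8, between the two ends of an open chain of five atoms. As drawn, from left to right, this step is a 1,5-electrocyclisation of a C-vinyl nitrile ylide. In the reactant the chain runs C1, N4, C7, C2, C8. C1 carries a para-methoxyphenyl group and is joined to N4 by a triple bond. N4 bears the formal positive charge and C7 the formal negative charge, and a single bond links these two atoms. C7 carries one hydrogen and is bonded to C2. C2 carries a trifluoromethyl group and is joined by a double bond to C8, a methylene end with two hydrogens. No bond is drawn as breaking. In the same step that C1-C8 forms, C1-N4 drops to a double bond, C7-C2 rises to a double bond and C2-C8 drops to a single bond. The product is a neutral five-membered ring with the formal charges gone; C1, still bearing the para-methoxyphenyl group, is now bonded to the methylene C8, which stands in the ring between C1 and C2. On geometries from B3LYP-D3(BJ)/def2-SVP throughout: electronic energies in the gas phase, with barriers from the reactant at its lowest located minimum. The barrier of this step: 12.8 kcal/mol at B3LYP/def2-SVP; 11.9 kcal/mol at B3LYP-D3(BJ)/def2-SVP; the move, -0.9 kcal/mol. In its class 145 steps are computed alike, median move -1.1 kcal/mol; the middle eight tenths reach from -2.5 kcal/mol to -0.3 kcal/mol: this step lies inside that span. The class moves by -1.1 kcal/mol in the median, by less than its allowance; on a single step the median may help or not; what carries over to a next step computed alike is the barrier at B3LYP/def2-SVP plus the class's median, with an allowance of 1.4 kcal/mol, as an estimate of the barrier at B3LYP-D3(BJ)/def2-SVP: in eight of ten cases or more a counted step stayed within the allowance. If nothing is added, this step's barrier at B3LYP/def2-SVP is 0.9 kcal/mol off the one at B3LYP-D3(BJ)/def2-SVP; with the median added the sum reads 11.7 kcal/mol and misses by 0.2 kcal/mol: within the allowance. This step is not among the 145 steps counted.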